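In `O=[N+]([O-])c1cc[c:2]([O:9]/[CH:7]=[N:3]/c2ccccc2)cc1>>O=[N+]([O-])c1cc[c:2]([N:3](c2ccccc2)[CH:7]=[O:9])cc1`, the groups on the reacting atoms can be read directly from the drawing: C2 is a carbon of a benzene ring that has a nitro group on the ring carbon para to it, O9 links C2 to C7, C7 bears one hydrogen, and N3, doubly bonded to C7, bears an unsubstituted phenyl ring. The step drawn here, read from left to right, is a Chapman rearrangement.

The reactant `O=[N+]([O-])c1cc[c:2]([O:9]/[CH:7]=[N:3]/c2ccccc2)cc1` is an imidate in which the four reacting atoms are connected as a chain: C2 to O9, O9 to C7, C7 to N3. C2 and N3 stand at the two ends of this chain, and they share no bond on the left of the arrow. Of the twelve ring carbons in the molecule, C2 alone is a reacting atom. The only formal charges in the structure stand on the nitro group, a positive one on its nitrogen and a negative one on one of its oxygens, and neither lies on a reacting atom. The hydrogen on C7 stays in place, and both benzene rings remain intact across the arrow.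

Four bonds change. C2-N3 forms and C2-O9 breaks, O9-C7 rises to a double bond, and C7-N3 drops to a single bond. The nitro-bearing ring thus ends on N3 in the product `[O:9]=[CH:7][N:3](c1ccccc1)[c:2]1ccc([N+](=O)[O-])cc1`, a formamide in which N3 bears two aryl rings and the formyl carbon C7, and O9 is the carbonyl oxygen on C7.

Electronic energies in the gas phase, barriers from the reactant at its lowest located minimum; both levels on geometries from B3LYP-D3(BJ)/def2-SVP. Between B3LYP-D3(BJ)/def2-SVP and B3LYP-D3(BJ)/def2-TZVP this step's barrier moves by -1.1 kcal/mol: from 40.7 kcal/mol to 39.6 kcal/mol. That move has a median of -0.5 kcal/mol in its class (102 steps computed alike) and runs from -1.8 kcal/mol to +0.1 kcal/mol in eight of ten: this step lies inside that span. A small median move, -0.5 kcal/mol: on a next step of this class computed alike allow for 1.3 kcal/mol around the barrier at B3LYP-D3(BJ)/def2-SVP with the median added: so near the sum came to the barrier at B3LYP-D3(BJ)/def2-TZVP in eight of ten or more of these steps. Tried on this step: 40.2 kcal/mol expected, 39.6 kcal/mol found at B3LYP-D3(BJ)/def2-TZVP: off by 0.6 kcal/mol, inside the allowance.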